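Look first at what stands on the reacting atoms in `Fc1c(F)c(F)c([N:8]=[N+:9]=[N-:2])c(F)c1F.CO/[CH:6]=[CH:4]/[N+](=O)[O-]>>CO[C@@H:6]1[N:8](c2c(F)c(F)c(F)c(F)c2F)[N:9]=[N:2][C@H:4]1[N+](=O)[O-]`. N8 carries a benzene ring with five fluorine atoms, and it starts the chain N8, N9, N2, whose far end is N2. The two carbons of the double bond each carry one hydrogen and one further group: a methoxy group on C6, a nitro group on C4. Partner A is `[N-:2]=[N+:9]=[N:8]c1c(F)c(F)c(F)c(F)c1F`, which bears N2, N8 and N9, and partner B is `CO/[CH:6]=[CH:4]/[N+](=O)[O-]`, which bears C4 and C6. The step drawn here, read from left to right, is a 1,3-dipolar cycloaddition of an azide to an alkene.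

Which bonds have to form? The nitrogen at each end of the chain has to find a carbon: N8 bonds to C6, and N2 bonds to C4. So N8-C6 and N2-C4 are the new bonds, and C6-C4 and N8-N9 each drop to a single bond. No drawn bond breaks. The result is `CO[C@H]1[C@H]([N+](=O)[O-])N=NN1c1c(F)c(F)c(F)c(F)c1F`. This product holds a five-membered ring, with the methoxy group and the nitro group on neighbouring ring carbons and the fluorinated benzene ring on a ring nitrogen.

Does the path stop anywhere between its two ends? The path runs in one stage.

What does the saddle point on that path look like? The optimised structure has lengths of 2.11 Å for N8-C6 and 2.11 Å for N2-C4 at the transition state. For comparison, the finished ring has an N8-C6 distance of 1.47 Å at the product end of the path and an N2-C4 distance of 1.47 Å.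

Distances are one measure; bond orders and charges are the other. Here by bond order is meant the Wiberg bond order in the IAO basis, by charge the IAO charge, at B3LYP-D3(BJ)/def2-SVP. How far have the new bonds come? The transition state carries an N8-C6 bond order of 0.32 at the transition state and an N2-C4 bond order of 0.38. For the bonds already in place, there is a C6-C4 bond order of 1.35 and an N2-N9 bond order of 2.10. N8-C6 has covered 34% of the way to its product bond order, and N2-C4 has covered 38% of the way to its product bond order.

Where does that place the saddle point between the two ends? On average the two forming bonds stand at 36% of their change in bond order, and the transition state is early. How evenly do the two new bonds share the work? The calculation reports a synchronicity of 0.94 at the transition state.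

Which partner gives electrons to the other? Two pairings of frontier orbitals are open, and the gap from the HOMO of partner B to the LUMO of partner A at B3LYP-D3(BJ)/def2-SVP, 5.8 eV, is larger than the gap from the HOMO of partner A to the LUMO of partner B at B3LYP-D3(BJ)/def2-SVP, 4.8 eV. As for the charges, partner B has given up 0.07 e of charge at the transition state, and partner A has taken up 0.07 e of charge at the transition state.

How high is the climb to this point? The level is ωB97M-V/def2-TZVP//B3LYP-D3(BJ)/def2-SVP in the gas phase, the energies are given in electronic energy and a barrier is counted from the complex of the two partners, unless something else is named. The calculation arrives at a barrier that comes to 27.2 kcal/mol in electronic energy above the complex of the two partners at ωB97M-V/def2-TZVP//B3LYP-D3(BJ)/def2-SVP in the gas phase. Where does the step end? The ring closure comes with a -16.3 kcal/mol reaction energy in electronic energy between the minima at the two ends of the path at ωB97M-V/def2-TZVP//B3LYP-D3(BJ)/def2-SVP in the gas phase.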